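`c1cc([C@H:9]2[CH:1]=[CH:4][O:2]2)ccn1`

Right, the drawing comes first. C9 is the carbon that carries the substituent, a pyridine ring, and the ring nitrogen stands opposite the point of attachment. C9 also carries one hydrogen and is drawn as a stereocentre. C9 is bonded to O2 on one side and to C1 on the other. C1 and C4 each carry one hydrogen and share the double bond. C4 has no substituent beyond that hydrogen, and O2 links C4 back to C9. The ring that holds the oxygen has four atoms as drawn.

The drawn reaction is `c1cc([C@H:9]2[CH:1]=[CH:4][O:2]2)ccn1>>c1cc(/[CH:9]=[CH:1]/[CH:4]=[O:2])ccn1`. The step drawn here, read from left to right, is a four-electron ring opening of a 2H-oxete.

I read the right-hand side now. The chain runs from the pyridine ring through C9, C1 and C4 to O2. C4 and O2 make up an aldehyde group. Across C1-C9 the pyridine ring and C4 are drawn trans. Every atom on the left reappears on the right, and nothing enters or leaves. The pyridine ring is drawn the same on both sides.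

Now the bookkeeping. One bond breaks: O2-C9. C1-C9 rises to a double bond. O2-C4 rises to a double bond. C4-C1 drops to a single bond. O2 holds two carbons on the left, C4 and C9, and on the right it holds C4 alone. That makes four bonds to follow.

I want heights and distances next, so I fix the terms. Barriers are counted from the minimum at the reactant end of the path; unless something else is named they are given in electronic energy, in the gas phase, at B3LYP-D3(BJ)/def2-SVP. By bond order is meant the Wiberg bond order in the IAO basis, by charge the IAO charge.

The bond to watch is O2-C9, the one that breaks. In the calculation, at 3% of the stretch of the path in which the bonds change the electronic energy at B3LYP-D3(BJ)/def2-SVP in the gas phase is 5.9 kcal/mol above the minimum at the reactant end of the path, with O2-C9 at 1.56 Å (bond order 0.86).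

What shape does the energy take along the way? The path has a single stage.

Where does the transition state lie? The transition state lies at 56% of the stretch of the path in which the bonds change. Judged by how far the bond changes have come, the transition state is central.

How high does it stand? The climb comes out as a barrier of 18.9 kcal/mol in electronic energy above the minimum at the reactant end of the path at B3LYP-D3(BJ)/def2-SVP in the gas phase. The calculation also gives a barrier of 23.1 kcal/mol in electronic energy above the minimum at the reactant end of the path at ωB97M-V/def2-TZVP//B3LYP-D3(BJ)/def2-SVP in the gas phase.

Where on the stretch does O2-C9 reach its midpoint? O2-C9 is half changed at 58% of the stretch of the path in which the bonds change.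

I turn to O2-C9 once more. On the computed path, at 93% of the stretch of the path in which the bonds change the electronic energy at B3LYP-D3(BJ)/def2-SVP in the gas phase is 7.3 kcal/mol above the minimum at the reactant end of the path, with O2-C9 at 2.24 Å (bond order 0.14). At 93% of that stretch the path is not yet at its end: the energy there lies 39.4 kcal/mol above the minimum at the product end of the path. The computed step has a -32.1 kcal/mol reaction energy in electronic energy between the minima at the two ends of the path at B3LYP-D3(BJ)/def2-SVP in the gas phase.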